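Which groups sit on or next to the reacting atoms of `C[C:10]1=[CH:9][CH:12]=[C:13](c2ccco2)[CH2:11][CH2:8]1.[CH:1]#[CH:5]>>C[c:10]1[cH:9][cH:12][c:13](-c2ccco2)[cH:11][cH:8]1.[CH2:1]=[CH2:5]`? The six-membered carbon ring on the left holds two neighbouring methylene carbons, C11 and C8. C11 is bonded to C13, which carries a furan ring joined through the carbon beside its oxygen. C8 is bonded to C10, which carries a methyl group. C10 is double-bonded to C9 and C13 to C12, and C9-C12 is the single bond between these two double bonds. The partner has C1 and C5 joined by a triple bond, and each bears one hydrogen and no other group.

As drawn, from left to right, this step is a transfer of two hydrogens from a cyclohexadiene to an alkyne, drawn as one step.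

Which bonds to hydrogen change? H11-C11 and C8-H8 break. H11-C1 and H8-C5 form. H11 thus passes from C11 to C1, and H8 from C8 to C5.

Which carbon-carbon bonds change? C1-C5 drops from a triple to a double bond. In the ring, C11-C8, C11-C13, C8-C10 and C9-C12 are single in the reactant and gain double-bond character, while C10-C9 and C12-C13 are double there and give part of it up.

What is new in the products? A benzene ring, in which C11 and C8 each bear one hydrogen, and ethene, in which C1 and C5 each bear two.

Measured from the separated molecules, the two barriers share one level, B3LYP-D3(BJ)/def2-SVP, which also gave geometries and harmonic frequencies; each gas counts as ideal, 1 atm, 298.15 K; in this class two molecules meet at the saddle point. Three terms lead from the electronic barrier to the free energy of activation: zero-point energy, thermal enthalpy, and minus the temperature times the entropy, each as a change. This step's correction, +6.8 kcal/mol, is the barrier in free energy, 30.5 kcal/mol, less the electronic barrier, 23.7 kcal/mol. +10.5 kcal/mol is the entropy term by itself: where two molecules moved and turned freely, one unit does so at the saddle point, and the rest has become vibration. 46 steps of the class are counted: their median correction is +7.6 kcal/mol, and four of five run from +7.1 kcal/mol to +9.1 kcal/mol; this step's correction lies under that range. Add 7.6 kcal/mol to a further step's electronic barrier to estimate its barrier in free energy; of the class's counted steps at least four in five lay within the margin, 1.5 kcal/mol. Here: 23.7 kcal/mol plus 7.6 kcal/mol makes 31.3 kcal/mol, against 30.5 kcal/mol computed: 0.8 kcal/mol apart, inside the margin; the margin is the longer of that range's two sides from the median, so a step beyond the end nearer the median can still lie inside it. This step's electronic barrier is better taken from ωB97M-V/def2-TZVP, which on the same geometries gives 34.4 kcal/mol.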